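`FC(F)(F)c1ccc(/[CH:5]=[CH:1]/[CH2:7][B:3]2OCCO2)cc1`

Which bonds change in this step, and how high is its barrier?

As drawn, C5 carries a benzene ring with a trifluoromethyl group para to the point of attachment, and C7 carries the boron atom B3, which is part of a ring: `FC(F)(F)c1ccc(/[CH:5]=[CH:1]/[CH2:7][B:3]2OCCO2)cc1>>FC(F)(F)c1ccc([C@H:5]([CH:1]=[CH2:7])[B:3]2OCCO2)cc1`. As drawn, from left to right, this step is a 1,3-borotropic shift of an allylboron compound.

B3 belongs to a five-membered ring, closed by two oxygen atoms and two methylene carbons. In the reactant, C5, C1 and C7 form an open three-carbon chain. C5 and C1 are joined by a double bond drawn trans, and each of them bears one hydrogen. The aryl ring on C5 and the methylene carbon C7 on C1 lie on opposite sides of that double bond. C7 is bound to C1 and to B3, and it bears two hydrogens. B3 has three substituents: its two ring oxygens and C7.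

Four bonds change. B3-C7 breaks, and a new bond, B3-C5, forms. C7-C1 rises to a double bond, and C1-C5 drops to a single bond. C1 carries no boron on either side of the drawn reaction. The hydrogens stay where they are, and both boron-oxygen bonds remain in place. The trifluoromethyl group, the benzene ring and the boron ring appear unchanged on both sides.

In the product, C5 is a stereocentre drawn as one enantiomer, bearing hydrogen, the aryl ring, B3 and C1, while C1 and C7 make up a terminal vinyl group.

Gas phase, electronic energies, barriers from the reactant at its lowest located minimum; the geometries come from B3LYP-D3(BJ)/def2-SVP. This step's barrier reads 41.8 kcal/mol at B3LYP-D3(BJ)/def2-SVP and 44.1 kcal/mol at B3LYP-D3(BJ)/def2-TZVP, a move by +2.3 kcal/mol. Among the 49 steps of its class computed alike the median move is +2.2 kcal/mol; between +1.6 kcal/mol and +2.6 kcal/mol lie eight of ten: this step lies inside that span. The barrier at B3LYP-D3(BJ)/def2-SVP with the class's median added came within 0.6 kcal/mol of the barrier at B3LYP-D3(BJ)/def2-TZVP in eight of ten or more of these steps: allow for as much on a next step of the class. On this step itself 41.8 kcal/mol with the median added gives 44.0 kcal/mol, 0.1 kcal/mol from the 44.1 kcal/mol at B3LYP-D3(BJ)/def2-TZVP: within that allowance; with nothing added the two barriers lie 2.3 kcal/mol apart; this step is one of the 49 steps counted.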